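Which bonds have to be made and broken to get across `C1CC1[C:4](=[CH2:3])[CH2:9][N:7]=[N+:6]=[N-:2]>>C1CC1[C:4]([CH2:3][N:2]=[N+:6]=[N-:7])=[CH2:9]`?

N2-C3 has to form and N7-C9 has to break. The step drawn here, read from left to right, is a [3,3]-sigmatropic shift of an allylic azide (Winstein rearrangement). The molecules on the two sides of this step are the same, though atoms have changed places: the step is degenerate.

Take the reactant atom by atom. C9, a methylene carbon, holds the azide chain through N7, with N6 in the middle bearing the formal positive charge and N2 at the end bearing the formal negative charge. C9 is joined by a single bond to C4, and C4 carries a cyclopropyl ring and a double bond to C3, a methylene end with two hydrogens. In the product, N2 is the chain's carbon-bound nitrogen, sitting on C3, and N7 is the chain's end, bearing the formal negative charge. C4-C3 drops to a single bond, and C9-C4 rises to a double bond.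

The geometries are those optimised in the gas phase, and a solvent model enters by single-point energies on them; each barrier stands above the reactant at its lowest located minimum; the barriers told here are electronic energies, all at B3LYP-D3(BJ)/def2-SVP. In the gas phase this step's barrier is 25.3 kcal/mol; in a conductor-like polarizable continuum model of toluene it is 24.4 kcal/mol, and the shift is -0.9 kcal/mol. Among the steps counted for the class, 140 in all, this change of medium moves the barrier by -0.9 kcal/mol in the median; -1.4 kcal/mol to -0.4 kcal/mol covers eight of ten steps; this step, itself counted, lies within that span. Should a further step of the class come up, its barrier in the gas phase less 0.9 kcal/mol stands for the one in the conductor-like model of toluene; the margin that goes with the estimate is 0.5 kcal/mol (so far does the span reach from its median); the margin is on the shift alone, not on how true the continuum model is; with 0.5 kcal/mol of margin on 0.9 kcal/mol, eight cases of ten share the sign of the shift, while its size runs from -1.4 kcal/mol to -0.4 kcal/mol. Put to this step, the rule gives 25.3 kcal/mol less 0.9 kcal/mol, or 24.4 kcal/mol: to the tenth the barrier computed in the conductor-like model of toluene; the barrier in the gas phase, left as it is, lies 0.9 kcal/mol from the value computed in the conductor-like model of toluene.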